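`C[Si](C)(C)C[C:7]1=[CH:1][C@H:4]2O[C@@H:9]1[CH:5]=[CH:3]2`

In the reactant, an oxygen atom bridges the two ring-junction carbons C4 and C9. The trimethylsilylmethyl group stands on C7, an alkene carbon bonded to C9. The alkene partner of C7 is C1, which carries one hydrogen and is bonded to C4. The second alkene of the bicycle joins C3 and C5, with one hydrogen on each carbon; C3 is bonded to C4, and C5 is bonded to C9. The reaction as drawn is `C[Si](C)(C)C[C:7]1=[CH:1][C@H:4]2O[C@@H:9]1[CH:5]=[CH:3]2>>C[Si](C)(C)C[C:7]#[CH:1].o1[cH:4][cH:3][cH:5][cH:9]1`. The step drawn here, read from left to right, is a retro-Diels-Alder loss of an alkyne from a 7-oxanorbornadiene to a furan.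

Two bonds break, C4-C1 and C9-C7. C7-C1 ends as the triple bond of the alkyne, which keeps the trimethylsilylmethyl group on C7. The ring of five atoms that remains holds the oxygen, C4, C3, C5 and C9: C4-C3 and C5-C9 rise to double bonds, and C3-C5 drops to a single bond. The saddle point and the minima on both sides were optimised at B3LYP-D3(BJ)/def2-SVP in the gas phase, and every other level is a single point on those geometries. How high is the barrier at the level of the geometries? What does each other level do to that number? What follows is electronic energy at B3LYP-D3(BJ)/def2-SVP in the gas phase wherever nothing else is named, with each barrier counted from the reactant at its lowest located minimum.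

The dispersion term comes up for inspection at the start. At B3LYP-D3(BJ)/def2-SVP, in electronic energy, the D3(BJ) dispersion term moves the barrier, counted from the reactant at its lowest located minimum, by 0.0 kcal/mol, which counts as about the same. With the functional kept and the basis set changed, going from B3LYP-D3(BJ)/def2-SVP to B3LYP-D3(BJ)/def2-TZVP//B3LYP-D3(BJ)/def2-SVP, in electronic energy in the gas phase, lowers the barrier, counted from the reactant at its lowest located minimum, by 1.6 kcal/mol. With that basis set kept and another functional taken, going from B3LYP-D3(BJ)/def2-SVP to PBE0-D3(BJ)/def2-TZVP//B3LYP-D3(BJ)/def2-SVP, in electronic energy in the gas phase, raises the barrier, counted from the reactant at its lowest located minimum, by 4.3 kcal/mol. A further functional on the same basis set comes next: going from B3LYP-D3(BJ)/def2-SVP to ωB97M-V/def2-TZVP//B3LYP-D3(BJ)/def2-SVP, in electronic energy in the gas phase, raises the barrier, counted from the reactant at its lowest located minimum, by 5.4 kcal/mol. The remaining level differs in functional and in basis set, and going from B3LYP-D3(BJ)/def2-SVP to ωB97X-D/6-311+G(d,p)//B3LYP-D3(BJ)/def2-SVP, in electronic energy in the gas phase, raises the barrier, counted from the reactant at its lowest located minimum, by 6.3 kcal/mol.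

Now the barriers themselves, in the same order of levels. At the start stands a barrier in electronic energy above the reactant at its lowest located minimum at B3LYP-D3(BJ)/def2-SVP in the gas phase that comes to 35.4 kcal/mol. Next in the sequence, the calculation yields a barrier in electronic energy above the reactant at its lowest located minimum at B3LYP/def2-SVP//B3LYP-D3(BJ)/def2-SVP in the gas phase that comes to 35.4 kcal/mol. The change of basis set brings a barrier in electronic energy above the reactant at its lowest located minimum at B3LYP-D3(BJ)/def2-TZVP//B3LYP-D3(BJ)/def2-SVP in the gas phase that comes to 33.8 kcal/mol. The step then shows a barrier in electronic energy above the reactant at its lowest located minimum at PBE0-D3(BJ)/def2-TZVP//B3LYP-D3(BJ)/def2-SVP in the gas phase that comes to 39.8 kcal/mol. Beside it stands a barrier in electronic energy above the reactant at its lowest located minimum at ωB97M-V/def2-TZVP//B3LYP-D3(BJ)/def2-SVP in the gas phase that comes to 40.8 kcal/mol. The sequence closes with a barrier in electronic energy above the reactant at its lowest located minimum at ωB97X-D/6-311+G(d,p)//B3LYP-D3(BJ)/def2-SVP in the gas phase that comes to 41.8 kcal/mol.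

What energy lies between the reactant and the separated alkyne and furan? The computed values open with a reaction energy of 11.1 kcal/mol in electronic energy between the separate, relaxed molecules of the two sides at B3LYP-D3(BJ)/def2-SVP in the gas phase, and next comes a reaction energy of 2.9 kcal/mol in electronic energy between the separate, relaxed molecules of the two sides at B3LYP/def2-SVP//B3LYP-D3(BJ)/def2-SVP in the gas phase. The two following entries are a reaction energy of 5.6 kcal/mol in electronic energy between the separate, relaxed molecules of the two sides at B3LYP-D3(BJ)/def2-TZVP//B3LYP-D3(BJ)/def2-SVP in the gas phase and a reaction energy of 15.7 kcal/mol in electronic energy between the separate, relaxed molecules of the two sides at PBE0-D3(BJ)/def2-TZVP//B3LYP-D3(BJ)/def2-SVP in the gas phase. The sequence ends with a reaction energy of 12.4 kcal/mol in electronic energy between the separate, relaxed molecules of the two sides at ωB97M-V/def2-TZVP//B3LYP-D3(BJ)/def2-SVP in the gas phase and a reaction energy of 12.5 kcal/mol in electronic energy between the separate, relaxed molecules of the two sides at ωB97X-D/6-311+G(d,p)//B3LYP-D3(BJ)/def2-SVP in the gas phase.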